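In the drawn reaction `C[C:5](=[O:9])[C:8](Oc1ccccc1)=[C:2](C)[CH3:4]>>C/[C:5]([OH:9])=[C:8](\Oc1ccccc1)[C:2](C)=[CH2:4]`, C8 bears a phenoxy group and an acetyl group, whose carbonyl carbon is C5 and whose oxygen is O9, while C2, joined to C8 by the double bond of the enone, bears two methyl groups, one of them C4. As drawn, from left to right, this step is a [1,5] sigmatropic shift of hydrogen from a methyl group, cis to the carbonyl group, to the oxygen of an enone or enal, giving a dienol. Four substituents surround the C2-C8 double bond, and neither alkene carbon carries a hydrogen. H4 is one of the three hydrogens on C4; the H4-C4 bond breaks and the H4-O9 bond forms in the same step. C5-O9 drops to a single bond and C2-C8 drops to a single bond, while C4-C2 rises to a double bond and C8-C5 rises to a double bond. The product is a dienol in which O9 bears the former H4 as a hydroxyl group, C4 is a methylene end with two hydrogens, and C5, now doubly bonded to C8, carries the hydroxyl group beside its methyl group. Geometries from B3LYP-D3(BJ)/def2-SVP; on them electronic energies in the gas phase, barriers from the reactant at its lowest located minimum. This step's barrier is 29.2 kcal/mol at B3LYP-D3(BJ)/def2-SVP and 32.3 kcal/mol at ωB97M-V/def2-TZVP: it moves by +3.1 kcal/mol. The median move among 225 steps of its class computed alike is +2.9 kcal/mol; the middle eight tenths reach from +2.1 kcal/mol to +3.7 kcal/mol: this step lies inside that span. On a next step computed alike the B3LYP-D3(BJ)/def2-SVP barrier and the class's median together estimate the barrier that ωB97M-V/def2-TZVP would give, allowance 0.8 kcal/mol: eight of ten or more of the steps counted came within the allowance. If nothing is added, this step's barrier at B3LYP-D3(BJ)/def2-SVP is 3.1 kcal/mol off the one at ωB97M-V/def2-TZVP; the sum with the median, 32.1 kcal/mol, is 0.2 kcal/mol off, within the allowance. This step is one of the 225 steps counted.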